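As drawn, the dipole `CC(=O)[N-:9][N+:3](C)=[CH2:2]` carries a methylene end, C2, on the positively charged N3, which also bears a methyl group; the negatively charged N9 sits next to an acetyl carbonyl. The alkyne `CC[C:8]#[CH:7]` has an ethyl group on C8 and a hydrogen on C7. In the step, C2-C8 forms and N9-C7 forms, and the product `CCC1=CN(C(C)=O)N(C)C1` is a five-membered ring.

The forecaster reasoned that the acetyl group spreads out the negative charge on the nitrogen and should leave the dipole less reactive than an unsubstituted one. It reasoned further that the alkyne would be a poor partner, since it carries nothing that would bring its orbitals down. The forecaster judged the arrangement with the unsubstituted alkyne carbon at the nitrogen end to be the less hindered one. For the reaction energy, the forecaster expected a strong release from trading pi bonds for two sigma bonds, and it thought that the lost delocalisation of the dipole and the constraints of the new ring would take part of this back.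

A convention is needed at this point: unless something else is named, an energy here is an electronic energy at ωB97M-V/def2-TZVP on geometries from B3LYP-D3(BJ)/def2-SVP in the gas phase, and a barrier is counted from the separated molecules. For this saddle point the calculation finds a barrier in electronic energy above the separated molecules at ωB97M-V/def2-TZVP//B3LYP-D3(BJ)/def2-SVP in the gas phase that comes to 14.2 kcal/mol. On the height of the step, the blind forecast of 20.0 kcal/mol for the barrier in electronic energy above the separated molecules at ωB97M-V/def2-TZVP//B3LYP-D3(BJ)/def2-SVP in the gas phase was 5.8 kcal/mol too high. The blind forecast of -45.0 kcal/mol for the reaction energy in electronic energy between the separate, relaxed molecules of the two sides at ωB97M-V/def2-TZVP//B3LYP-D3(BJ)/def2-SVP in the gas phase was 17.5 kcal/mol too high.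

The kinds of energy come next. Zero-point energy is the vibrational energy that a molecule keeps even in its lowest state. With it included, the computed value is a barrier in electronic energy with zero-point energy above the separated molecules at ωB97M-V/def2-TZVP//B3LYP-D3(BJ)/def2-SVP in the gas phase that comes to 15.2 kcal/mol. The enthalpy correction leads to a barrier in enthalpy above the separated molecules at ωB97M-V/def2-TZVP//B3LYP-D3(BJ)/def2-SVP in the gas phase that comes to 14.8 kcal/mol. The free energy is a different number: the same saddle point has a barrier in free energy (harmonic, 1 atm) above the separated molecules at ωB97M-V/def2-TZVP//B3LYP-D3(BJ)/def2-SVP in the gas phase that comes to 27.6 kcal/mol. As to the size of this step, going from electronic energy to free energy (harmonic, 1 atm) at B3LYP-D3(BJ)/def2-SVP in the gas phase raises the barrier, counted from the separated molecules, by 13.4 kcal/mol. Treating the low modes differently leaves a barrier in free energy (low modes after Grimme, 1 atm) above the separated molecules at ωB97M-V/def2-TZVP//B3LYP-D3(BJ)/def2-SVP in the gas phase that comes to 28.0 kcal/mol. Changing the standard state as well yields a barrier in free energy (low modes after Grimme, 1 M) above the separated molecules at ωB97M-V/def2-TZVP//B3LYP-D3(BJ)/def2-SVP in the gas phase that comes to 26.1 kcal/mol.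

The remaining variable is the level of theory, on unchanged geometries: with the saddle point and the minima on both sides kept as optimised at B3LYP-D3(BJ)/def2-SVP, the barrier in electronic energy above the separated molecules in the gas phase comes to 9.1 kcal/mol at B3LYP-D3(BJ)/def2-SVP, 14.8 kcal/mol at M06-2X/def2-TZVP, 8.2 kcal/mol at PBE0-D3(BJ)/def2-SVP and 14.2 kcal/mol at ωB97M-V/def2-TZVP. Against the geometry's own level, set against B3LYP-D3(BJ)/def2-SVP, M06-2X/def2-TZVP//B3LYP-D3(BJ)/def2-SVP raises the barrier, counted from the separated molecules, by 5.6 kcal/mol, both in electronic energy in the gas phase. For the other functional in the small basis, set against B3LYP-D3(BJ)/def2-SVP, PBE0-D3(BJ)/def2-SVP//B3LYP-D3(BJ)/def2-SVP moves the barrier, counted from the separated molecules, by 1.0 kcal/mol, which counts as about the same, both in electronic energy in the gas phase.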